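`C[C@@H]1[C@@H](C)[C@H:3]2[CH:1]=[CH:9][C@@H:2]1[C:5](=O)[O:4]2`

C3 carries the ester oxygen O4 and C2 carries the carbonyl carbon C5, so an ester bridge of two atoms spans these two ring carbons. C2 and C3 are each also bonded to a saturated ring carbon bearing a methyl group, and those two methyl-bearing carbons are bonded to each other. On the other side, C2 is bonded to C9 and C3 to C1, and C1-C9 is the one carbon-carbon double bond of the cage. The reaction as drawn is `C[C@@H]1[C@@H](C)[C@H:3]2[CH:1]=[CH:9][C@@H:2]1[C:5](=O)[O:4]2>>O=[C:5]=[O:4].C[C@@H]1[C@@H](C)[CH:3]=[CH:1][CH:9]=[CH:2]1`.

The step drawn here, read from left to right, is a retro-Diels-Alder loss of carbon dioxide from the bicyclic adduct of a 2-pyrone and an alkene.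

The bonds C2-C5 and C3-O4 break, and the bridge leaves as carbon dioxide, in which O4-C5 rises to a double bond. In the ring left behind, C2-C9 and C1-C3 rise to double bonds and C1-C9 drops to a single bond.

From these structures the forecaster reasoned that the ester unit would be a relatively poor leaving fragment. It reasoned that the opening of the cage and the formation of a very stable triatomic would help. The forecaster assumed that the two methyl groups would have a small effect on the barrier. For the overall energy, the forecaster reasoned that two single bonds would be traded for a very strong second carbon-oxygen pi bond and a conjugated diene. That exchange and the release of the cage should make the electronic energy clearly downhill.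

For the energies that follow, unless the sentence names something else, read every energy as electronic energy at ωB97M-V/def2-TZVP on geometries from B3LYP-D3(BJ)/def2-SVP in the gas phase and every barrier as measured from the reactant at its lowest located minimum. The bare electronic profile has a 38.5 kcal/mol barrier in electronic energy above the reactant at its lowest located minimum at ωB97M-V/def2-TZVP//B3LYP-D3(BJ)/def2-SVP in the gas phase. The blind forecast of 31.0 kcal/mol for the barrier in electronic energy above the reactant at its lowest located minimum at ωB97M-V/def2-TZVP//B3LYP-D3(BJ)/def2-SVP in the gas phase was 7.5 kcal/mol too low.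

Zero-point energy comes next, with a 36.0 kcal/mol barrier in electronic energy with zero-point energy above the reactant at its lowest located minimum at ωB97M-V/def2-TZVP//B3LYP-D3(BJ)/def2-SVP in the gas phase. The enthalpy of activation is the enthalpy of the saddle point minus that of the reactant, the heat that must go in at constant pressure to reach the saddle point. For this quantity the calculation has a 36.4 kcal/mol barrier in enthalpy above the reactant at its lowest located minimum at ωB97M-V/def2-TZVP//B3LYP-D3(BJ)/def2-SVP in the gas phase. Free energy then comes as a 35.4 kcal/mol barrier in free energy (harmonic, 1 atm) above the reactant at its lowest located minimum at ωB97M-V/def2-TZVP//B3LYP-D3(BJ)/def2-SVP in the gas phase. A separate treatment of the low modes gives a 35.6 kcal/mol barrier in free energy (low modes after Grimme, 1 atm) above the reactant at its lowest located minimum at ωB97M-V/def2-TZVP//B3LYP-D3(BJ)/def2-SVP in the gas phase. The change of standard state leaves a 35.4 kcal/mol barrier in free energy (harmonic, 1 M) above the reactant at its lowest located minimum at ωB97M-V/def2-TZVP//B3LYP-D3(BJ)/def2-SVP in the gas phase.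

The geometries can also stay fixed while the level changes. The barrier in electronic energy above the reactant at its lowest located minimum in the gas phase, always with the saddle point and the minima on both sides as optimised at B3LYP-D3(BJ)/def2-SVP, comes to 31.8 kcal/mol at B3LYP-D3(BJ)/def2-SVP, 31.3 kcal/mol at B3LYP/6-31G(d), 31.0 kcal/mol at B3LYP-D3(BJ)/6-31G(d), 35.3 kcal/mol at PBE0-D3(BJ)/def2-TZVP and 38.5 kcal/mol at ωB97M-V/def2-TZVP.

The path ends with a -2.9 kcal/mol reaction energy in electronic energy between the minima at the two ends of the path at ωB97M-V/def2-TZVP//B3LYP-D3(BJ)/def2-SVP in the gas phase. The separated products show a -0.6 kcal/mol reaction energy in electronic energy between the separate, relaxed molecules of the two sides at ωB97M-V/def2-TZVP//B3LYP-D3(BJ)/def2-SVP in the gas phase. The blind forecast of -14.0 kcal/mol for the reaction energy in electronic energy between the separate, relaxed molecules of the two sides at ωB97M-V/def2-TZVP//B3LYP-D3(BJ)/def2-SVP in the gas phase was 13.4 kcal/mol too low.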